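In the hydrogen member both alkene carbons of `[CH2:7]=[CH2:10]` carry hydrogen alone; in the methoxy member, `[CH2:7]=[CH:10]OC`, a methoxy group stands on C10 and C7 remains a methylene end. The partner in both cases is the peracid `[O:6]=[C:5]([O:3][OH:1])c1cccc([N+](=O)[O-])c1`, with the carbonyl oxygen O6 on C5, O3 bonded to C5, O1 bonded to O3, and H1 on O1. The two reactions are drawn as `[CH2:7]=[CH2:10].O=[N+]([O-])c1cccc([C:5](=[O:6])[O:3][OH:1])c1>>[CH2:7]1[CH2:10][O:1]1.O=[N+]([O-])c1cccc([C:5]([OH:6])=[O:3])c1` and `CO[CH:10]=[CH2:7].O=[N+]([O-])c1cccc([C:5](=[O:6])[O:3][OH:1])c1>>CO[C@@H:10]1[CH2:7][O:1]1.O=[N+]([O-])c1cccc([C:5]([OH:6])=[O:3])c1`. In each, C7-O1, C10-O1 and H1-O6 form, while O1-H1 and O1-O3 break. The one change therefore sits directly on an atom that gains a bond, and next to C7, the other such alkene carbon. The aryl ring with its nitro group lies further off and is the same in both.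

From the structures one would expect the peracid to act as the electrophile. The forecaster reasoned that the oxygen of the methoxy group would push density onto the double bond and make the alkene a better donor. It argued that this oxygen should also ease the partial positive charge developing at the substituted carbon. The forecaster concluded that the methoxy member would have the lower barrier, by the amount typical of an enol ether set beside an unactivated alkene.

What follows is electronic energy at ωB97M-V/def2-TZVP on geometries from B3LYP-D3(BJ)/def2-SVP in the gas phase, with each barrier counted from the separated molecules, wherever nothing else is named. The blind forecast that the methoxy member would have the lower barrier holds: the barrier in electronic energy above the separated molecules at ωB97M-V/def2-TZVP//B3LYP-D3(BJ)/def2-SVP in the gas phase for the methoxy member, 18.3 kcal/mol, is lower than that for the hydrogen member, 23.3 kcal/mol. As to the amount, the blind forecast of 5.0 kcal/mol for the gap by which the methoxy member would lie below the other, both barriers taken in electronic energy above the separated molecules at ωB97M-V/def2-TZVP//B3LYP-D3(BJ)/def2-SVP in the gas phase, came out exactly right, which counts as a hit. Going from the hydrogen member to the methoxy member, the barrier in electronic energy above the separated molecules at ωB97M-V/def2-TZVP//B3LYP-D3(BJ)/def2-SVP in the gas phase of the methoxy member lies 5.0 kcal/mol below that of the hydrogen member.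

What happens at C10, the atom that carries the change? C10-O1 at the transition state of the hydrogen member, 2.06 Å, is shorter than that bond at the transition state of the methoxy member, 2.39 Å. By bond order is meant the Wiberg bond order in the IAO basis, at B3LYP-D3(BJ)/def2-SVP. On that measure, the share of its change in bond order that C10-O1 has made at the transition state of the methoxy member, 14%, is smaller than that at the transition state of the hydrogen member, 35%.

Turning to the bonds that lie away from C10, the two members are about the same in the C7-O1 distance, the O1-H1 distance, the share of its change in bond order that C7-O1 has made and the share of its change in bond order that O1-O3 has made, all at the transition state. Within the hydrogen member, C7-O1 at the transition state of the hydrogen member, 2.05 Å, and C10-O1, 2.06 Å, are about the same, and C7-O1 and C10-O1 are about equally far along at the transition state of the hydrogen member. Within the methoxy member, C10-O1 at the transition state of the methoxy member, 2.39 Å, is longer than C7-O1, 2.07 Å, and at the transition state of the methoxy member, C7-O1 is further along than C10-O1.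

The peroxide bond O1-O3 breaks in both reactions. O1-O3 at the transition state of the hydrogen member, 1.83 Å, is longer than that bond at the transition state of the methoxy member, 1.79 Å, and O1-O3 is further along than C10-O1 at the transition state of the methoxy member.

The two remaining bond changes concern H1, which passes from O1 to O6, so O1-H1 breaks and H1-O6 forms. H1-O6 at the transition state of the hydrogen member, 1.62 Å, is shorter than that bond at the transition state of the methoxy member, 1.70 Å, and the share of its change in bond order that H1-O6 has made at the transition state of the hydrogen member, 17%, is larger than that at the transition state of the methoxy member, 11%. For the bond that H1 leaves, the share of its change in bond order that O1-H1 has made at the transition state of the hydrogen member, 12%, is larger than that at the transition state of the methoxy member, 3%. Set against the carbon-oxygen bonds, at the transition state of the hydrogen member, H1-O6 is less advanced than C10-O1, and at the transition state of the methoxy member, H1-O6 is less advanced than C7-O1.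

For the saddle points as a whole, the transition state is early in both members. At the end of the step, the reaction energy in electronic energy between the separate, relaxed molecules of the two sides at ωB97M-V/def2-TZVP//B3LYP-D3(BJ)/def2-SVP in the gas phase for the methoxy member, -50.8 kcal/mol, is lower than that for the hydrogen member, -49.5 kcal/mol.

Does the C10-O1 distance at the transition state go along with the barrier in this pair?

In this pair the lower barrier in electronic energy above the separated molecules at ωB97M-V/def2-TZVP//B3LYP-D3(BJ)/def2-SVP in the gas phase goes with the longer C10-O1 distance at the transition state.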